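In the diene `[CH2:3]=[CH:4]/[CH:9]=[CH:2]/Cl` a chlorine atom sits on C2, one terminal carbon, and C3, the other terminal carbon, is a methylene end. The partner `[O:7]=[CH:1]C(F)F` is an aldehyde: its carbonyl carbon C1 bears a difluoromethyl group and is double-bonded to O7. The second aldehyde, `[O:7]=[CH:1]c1ccccc1Cl`, has a 2-chlorophenyl group in that place on C1. The diene is common to both reactions, and the group on C1 is the one change. Drawn for the difluoromethyl member, the reaction is `Cl/[CH:2]=[CH:9]/[CH:4]=[CH2:3].FC(F)[CH:1]=[O:7]>>FC(F)[C@@H:1]1[CH2:3][CH:4]=[CH:9][C@@H:2](Cl)[O:7]1`. Two bonds form, C3-C1 and C2-O7. C1-O7 drops to a single bond, C3-C4 drops to a single bond, C9-C2 drops to a single bond, and C4-C9 rises to a double bond. The varied group sits directly on a reacting atom: C1 gains the bond to C3.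

What does the exchange of this group do to the barrier? The level is ωB97M-V/def2-TZVP//B3LYP-D3(BJ)/def2-SVP in the gas phase, the energies are given in electronic energy and a barrier is counted from the separated molecules, unless something else is named. Each member's transition state is the exo one; the endo paths are not compared here. On the barrier, from the 2-chlorophenyl member to the difluoromethyl member the barrier in electronic energy above the separated molecules at ωB97M-V/def2-TZVP//B3LYP-D3(BJ)/def2-SVP in the gas phase goes down by 5.6 kcal/mol, from 24.3 kcal/mol to 18.7 kcal/mol.

The transition state of each member comes next, bond by bond. The bond orders are of Wiberg's kind, in the IAO basis, at B3LYP-D3(BJ)/def2-SVP. The group stands on C1. The bond to ask about next is C3-C1, the new bond at that very carbon: how long is it in each member, and how far has it come? For its length, C3-C1 at the transition state of the 2-chlorophenyl member, 2.08 Å, is longer than that bond at the transition state of the difluoromethyl member, 2.02 Å. In bond order, the share of its change in bond order that C3-C1 has made at the transition state of the 2-chlorophenyl member, 47%, and that at the transition state of the difluoromethyl member, 47%, are about the same.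

The question then moves to C2-O7, the new bond between the chlorine-bearing carbon of the diene and the oxygen of the carbonyl group. Here C2-O7 at the transition state of the 2-chlorophenyl member, 1.96 Å, is shorter than that bond at the transition state of the difluoromethyl member, 2.12 Å. Turning to its bond order, the share of its change in bond order that C2-O7 has made at the transition state of the 2-chlorophenyl member, 37%, is larger than that at the transition state of the difluoromethyl member, 27%.

The two new bonds can also be set against each other within one structure. In that comparison, at the transition state of the difluoromethyl member, C3-C1 is further along than C2-O7. On the path as a whole, the transition state of the difluoromethyl member is early, and the transition state of the 2-chlorophenyl member is central.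

Where does the step end? In the products `FC(F)[C@@H:1]1[CH2:3][CH:4]=[CH:9][C@@H:2](Cl)[O:7]1` and `Clc1ccccc1[C@H:1]1[CH2:3][CH:4]=[CH:9][C@H:2](Cl)[O:7]1` the six-membered ring is complete, with the chlorine on C2 and the varied group on C1. Between the two sides of each reaction, the reaction energy in electronic energy between the separate, relaxed molecules of the two sides at ωB97M-V/def2-TZVP//B3LYP-D3(BJ)/def2-SVP in the gas phase for the difluoromethyl member, -38.5 kcal/mol, is lower than that for the 2-chlorophenyl member, -31.2 kcal/mol.

Does the barrier go along with the C3-C1 distance at the transition state here? In this pair the lower barrier in electronic energy above the separated molecules at ωB97M-V/def2-TZVP//B3LYP-D3(BJ)/def2-SVP in the gas phase goes with the shorter C3-C1 distance at the transition state.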